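What could the forecaster see? It saw the structures, the list of bonds that change, the level and the medium. It saw no number of the calculation. I start from the same place. The drawing is this: `CCC[C:6](=O)[N:8](C)/[C:2](C)=[N:3]/CC>>CCC[C:6](=O)[N:3](CC)/[C:2](C)=[N:8]/C`.

The step drawn here, read from left to right, is a 1,3-shift of an acyl group between the two nitrogens of an amidine.

I read the left side atom by atom. C6 is a carbonyl carbon. It carries a propyl chain and a doubly bonded oxygen, and it is bonded to N8. N8 also bears a methyl group and is bonded to C2. C2 bears a methyl group of its own and is double bonded to N3. N3 bears an ethyl group. Now the right side. C6 sits on N3, and N3 keeps its ethyl group. N8 keeps its methyl group and is now double bonded to C2. I commit to that reading. One bond forms and one breaks: C6-N3 forms and C6-N8 breaks. Then N8-C2 rises to a double bond and C2-N3 drops to a single bond.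

Next I retell the forecaster's reasoning, shortened. The forecaster reasoned that the lone pair of N3 would attack C6. It reasoned that N8 would release the acyl group in the same move. The forecaster thought the acyl carbon would be a good electrophile and N3 a reasonable nucleophile. The forecaster argued that the attacking lone pair would have to approach at an awkward angle. It concluded that these two pulls should give a barrier it could pin to a single figure. The forecaster reasoned that the methyl and ethyl groups on the two nitrogens would differ too little to set the two ends apart in energy. The transition state should then sit near the midpoint of the path. The forecaster expected C6-N3 and C6-N8 to be partial bonds of close length. It guessed that C6-N3 would be slightly the longer of the two, and it concluded that the position would be central.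

That is the forecast. My order for the rest is fixed: lengths, then bond orders, then charges, then energies. I want the geometry settled before any energy enters.

I anchor the scale at the start of the path. The optimised structure has a C6-N8 distance of 1.41 Å at the reactant end of the path.

Now I go to the top of the path. The calculation places the incoming nitrogen at a C6-N3 distance of 1.76 Å at the transition state. The forecast of 1.97 Å for C6-N3 is 0.21 Å longer than the calculated value.

The departing nitrogen comes next, with a C6-N8 distance of 1.66 Å. The forecast of 1.93 Å for C6-N8 is 0.27 Å longer than the calculated value.

I set the two side by side. C6-N8 at the transition state, 1.66 Å, is shorter than C6-N3, 1.76 Å.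

The new bond has one more point to give me. The path ends with a C6-N3 distance of 1.40 Å at the product end of the path.

Lengths leave one thing open, and that is how far each bond has come. I need bond orders for that. By bond order is meant the Wiberg bond order in the IAO basis, by charge the IAO charge, at B3LYP-D3(BJ)/def2-SVP.

I take the acyl carbon's two bonds. The calculation shows C6-N3 with a bond order of 0.55 at the transition state and C6-N8 with a bond order of 0.65.

The amidine core is the other pair, with N8-C2 with a bond order of 1.39 and C2-N3 with a bond order of 1.45.

Now the progress of the two main bonds, one at a time. C6-N3 has made 48% of its change in bond order. C6-N8 has made 43% of its change in bond order. The two forming and breaking bonds have made 45% of their change in bond order on average. The blind forecast that the transition state would be central holds: this is a central transition state.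

One more figure belongs to this question. The two changes come with a synchronicity of 0.94 at the transition state.

Charges are next. I read each atom beside its own starting value. C6 carries 0.43 e on C6 at the reactant end of the path and 0.44 e on C6 at the transition state. N8 carries -0.18 e on N8 at the reactant end of the path and -0.22 e on N8 at the transition state. N3 carries -0.32 e on N3 at the reactant end of the path and -0.25 e on N3 at the transition state.

The geometry is settled, so I turn to energies. What follows is electronic energy at B3LYP-D3(BJ)/def2-TZVP on geometries from B3LYP-D3(BJ)/def2-SVP in the gas phase wherever nothing else is named, with each barrier counted from the minimum at the reactant end of the path.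

I take the two ends of the path. The step comes with a -1.0 kcal/mol reaction energy in electronic energy between the minima at the two ends of the path at B3LYP-D3(BJ)/def2-TZVP//B3LYP-D3(BJ)/def2-SVP in the gas phase.

Then the surrounding media, the mildest pair of models to begin with. Going from the gas phase to the SMD (solvation model based on density) continuum model of toluene at B3LYP-D3(BJ)/def2-SVP, in electronic energy, lowers the barrier, counted from the reactant at its lowest located minimum, by 1.5 kcal/mol. Going from the gas phase to a conductor-like polarizable continuum model of toluene at B3LYP-D3(BJ)/def2-SVP, in electronic energy, lowers the barrier, counted from the reactant at its lowest located minimum, by 2.0 kcal/mol.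

I move on to the other medium. Going from the gas phase to the SMD (solvation model based on density) continuum model of acetonitrile at B3LYP-D3(BJ)/def2-SVP, in electronic energy, lowers the barrier, counted from the reactant at its lowest located minimum, by 3.1 kcal/mol. Going from the gas phase to a conductor-like polarizable continuum model of acetonitrile at B3LYP-D3(BJ)/def2-SVP, in electronic energy, lowers the barrier, counted from the reactant at its lowest located minimum, by 3.9 kcal/mol.

Last comes the height of the climb itself, across the functionals. On the geometries optimised at B3LYP-D3(BJ)/def2-SVP, the saddle point's and those of the minima on both sides, the barrier in electronic energy above the minimum at the reactant end of the path in the gas phase comes to 28.9 kcal/mol at B3LYP-D3(BJ)/def2-SVP, 29.7 kcal/mol at B3LYP/6-31G(d), 31.3 kcal/mol at M06-2X/def2-TZVP, 28.3 kcal/mol at ωB97X-D/def2-TZVP and 28.9 kcal/mol at B3LYP-D3(BJ)/def2-TZVP. The blind forecast of 29.0 kcal/mol for the barrier in electronic energy above the minimum at the reactant end of the path at B3LYP-D3(BJ)/def2-TZVP//B3LYP-D3(BJ)/def2-SVP in the gas phase lies 0.1 kcal/mol over the calculated value and counts as a hit.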